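`Br[C:2]#[N+:7][O-:6].N#CC[N:9]=[CH2:1]`

Note to self, structures only for now: on C2 a bromine, on N9 a cyanomethyl group, on C1 two hydrogens and nothing else: `Br[C:2]#[N+:7][O-:6].N#CC[N:9]=[CH2:1]>>N#CC[N:9]1[C:2](Br)=[N:7][O:6][CH2:1]1`. As drawn, from left to right, this step is a 1,3-dipolar cycloaddition of a nitrile oxide to an imine.

The bromine is the one substituent on the nitrile oxide carbon, C2, whose other neighbour is N7. Along that chain, C2 is triply bonded to N7, N7 carries the formal plus charge, and O6 at the end of the chain carries the formal minus charge, singly bonded to N7.

In the imine, N9 and C1 share the double bond. C1 is a bare methylene end with hydrogens as its only substituents. N9 carries the carbon chain: a methylene group and then a cyano group. That methylene separates the cyano group from N9, and the carbon-nitrogen triple bond of the cyano group looks the same on both sides of the arrow.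

Two bonds form. C2-N9 joins the nitrile oxide carbon to the imine nitrogen, and O6-C1 joins the oxygen end to the methylene end. C2-N7, triple on the left, is double on the right. N9-C1 drops to a single bond. O6-N7 is drawn as a single bond on both sides.

The product is a five-membered ring, with N9, C2, N7, O6 and C1 in that order around it and the formal charges gone. C2 now bears the bromine between N9 and N7, C1 bears its two hydrogens between N9 and O6, and N9 bears the cyanomethyl group.

Geometries from B3LYP-D3(BJ)/def2-SVP; on them electronic energies in the gas phase, barriers from the separated molecules. This step's barrier reads 14.3 kcal/mol at M06-2X/def2-TZVP and 11.3 kcal/mol at ωB97M-V/def2-TZVP, a move by -3.0 kcal/mol. For that change the class's median is -2.5 kcal/mol over 57 steps computed alike; eight of ten lie between -3.3 kcal/mol and -1.6 kcal/mol; this step lies inside that span. What to allow for on a next step of this class computed alike: 0.9 kcal/mol around the barrier at M06-2X/def2-TZVP with the class's median added, as in eight of ten or more of these steps. For this step the sum is 11.8 kcal/mol and the barrier at ωB97M-V/def2-TZVP 11.3 kcal/mol: 0.5 kcal/mol apart, within the allowance; without the median added the miss is 3.0 kcal/mol; this step is one of the 57 steps counted.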